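What happens to the ring of this diaminopyrrole in this step, and how high is its barrier?

Start from the drawing, `N[c:2]1[cH:9][c:4](N)[nH][cH:7]1>>N[C:2]1=[CH:9][C@:4]2(N)N[C@H:7]12`, where an amino group sits on C2 and a second one on C4. The bonds that change in this step: a carbon-carbon bond forms, an aromatic carbon-carbon bond becomes a double bond, two aromatic carbon-carbon bonds become single bonds and two aromatic carbon-nitrogen bonds become single bonds; the members of its class, steps that start from one molecule, drawn from two public data sets and recomputed here, share this pattern. For the class it counts which bonds change and which of them share an atom, nothing else in the molecule; no member has more than 9 non-hydrogen atoms.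

The reactant is a five-membered ring of four carbons and one nitrogen, and that nitrogen carries a hydrogen. Round the ring the atoms run nitrogen, C4, C9, C2, C7, and back to the nitrogen. The two amino carbons therefore flank C9, which bears a hydrogen. The two neighbours of the ring nitrogen differ: C4 carries the amino group and no hydrogen, while C7 carries a hydrogen and no other group. C2 stands next to C7.

The step joins these two neighbours of the nitrogen: the bond C4-C7 forms. C4-C9 drops to a single bond, C2-C7 drops to a single bond, and C9-C2 rises to a double bond. The product has two new rings that share the new bond C4-C7: a four-membered carbon ring of C2, C9, C4 and C7, and a three-membered ring of C4, C7 and the nitrogen. C4 now bears the amino group, the nitrogen, C9 and C7; C7 bears a hydrogen, the nitrogen, C2 and C4. Both are drawn as stereocentres.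

Measured from the minimum at the reactant end of the path, the two barriers share one level, B3LYP-D3(BJ)/def2-SVP, which also gave geometries and harmonic frequencies; the gas counts as ideal, 1 atm, 298.15 K; in this class one molecule passes through the saddle point. The Gibbs free energy of activation is the electronic barrier plus the changes in zero-point energy and thermal enthalpy, plus the entropy term, which is minus the temperature times the change in entropy. -1.9 kcal/mol: that is the correction of this step, whose barrier is 83.8 kcal/mol in electronic energy and 81.9 kcal/mol in free energy. Among 58 steps of this class the correction runs from -2.8 kcal/mol to -0.9 kcal/mol in four cases of five, with -1.8 kcal/mol as its median; the step told here lies inside that range. A margin of 1.0 kcal/mol around the electronic barrier less 1.8 kcal/mol took in at least four in five of these steps: keep it for a further step. 83.8 kcal/mol less 1.8 kcal/mol leaves 82.0 kcal/mol; computed: 81.9 kcal/mol; the gap, 0.1 kcal/mol, lies inside the margin.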